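In `N#C[C@H:8]([NH2:5])[CH:6]1CC1` the carbon C8 carries four different things: the cyano group, the amino nitrogen N5, the hydrogen H8 and the ring carbon C6. C6 belongs to a cyclopropyl ring of three carbons. All the reacting atoms therefore sit on C8 or directly next to it.

What has to happen to reach the products? The whole change is `N#C[C@H:8]([NH2:5])[CH:6]1CC1>>C1C[CH2:6]1.[N-]=C=[C+:8][NH2:5]`. The bond C8-C6 breaks, which sets the cyclopropyl group free from the rest of the molecule. The bond C8-H8 breaks as well. H8 does not leave alone: the bond C6-H8 forms, and the ring carbon ends as a plain methylene of `C1CC1`. What remains is `[N-]=C=[C+:8][NH2:5]`, drawn with a positive formal charge on C8 and a negative one on the terminal nitrogen, and with N5 still attached to C8.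

Which atoms are joined at the saddle point? C8, H8 and C6 form a ring of three there, the hydrogen passing from one carbon to its neighbour while the link between the two carbons gives way. N5 stands outside that ring.

How high does such a passage lie? A convention is needed here: unless something else is named, an energy here is an electronic energy at B3LYP-D3(BJ)/def2-SVP in the gas phase, and a barrier is counted from the minimum at the reactant end of the path. The structures of the saddle point and of the minima on both sides were optimised at B3LYP-D3(BJ)/def2-SVP. For the climb the calculation finds a barrier of 70.7 kcal/mol in electronic energy above the minimum at the reactant end of the path at B3LYP-D3(BJ)/def2-SVP in the gas phase. The products' end of the path is described by a reaction energy in electronic energy between the minima at the two ends of the path at B3LYP-D3(BJ)/def2-SVP in the gas phase that comes to 44.3 kcal/mol.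

What does the dispersion term contribute? A single point with that term left out has a barrier of 70.1 kcal/mol in electronic energy above the minimum at the reactant end of the path at B3LYP/def2-SVP//B3LYP-D3(BJ)/def2-SVP in the gas phase. Put as a shift, at B3LYP-D3(BJ)/def2-SVP, in electronic energy, the D3(BJ) dispersion term moves the barrier, counted from the minimum at the reactant end of the path, by 0.6 kcal/mol, which counts as about the same. The same single points yield a reaction energy in electronic energy between the minima at the two ends of the path at B3LYP/def2-SVP//B3LYP-D3(BJ)/def2-SVP in the gas phase that comes to 42.5 kcal/mol.

What does the remaining level say of the same structures? Its single points return a barrier of 78.4 kcal/mol in electronic energy above the minimum at the reactant end of the path at ωB97M-V/def2-TZVP//B3LYP-D3(BJ)/def2-SVP in the gas phase. For the two ends of the path they return a reaction energy in electronic energy between the minima at the two ends of the path at ωB97M-V/def2-TZVP//B3LYP-D3(BJ)/def2-SVP in the gas phase that comes to 46.0 kcal/mol. As for the shift, set against B3LYP-D3(BJ)/def2-SVP, ωB97M-V/def2-TZVP//B3LYP-D3(BJ)/def2-SVP raises the barrier, counted from the minimum at the reactant end of the path, by 7.7 kcal/mol, both in electronic energy in the gas phase.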